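Which groups sit on or next to the reacting atoms? Look at the drawing with me: `CO[C:8]1=[C:5]([Si](C)(C)C)[CH2:9][N:2]=[N:4][CH2:7]1>>CO[C:8]([C:5]([Si](C)(C)C)=[CH2:9])=[CH2:7].[N:2]#[N:4]`. As drawn, from left to right, this step is a retro-Diels-Alder loss of dinitrogen from a 3,6-dihydropyridazine to a diene. You find two methylene carbons, C9 and C7, and each of them is bonded to a nitrogen, C9 to N2 and C7 to N4. Next to C9 stands C5, which bears a trimethylsilyl group; next to C7 stands C8, which bears a methoxy group through its oxygen. What is the reactant, then? It is a six-membered ring of four carbons and two nitrogens, with a double bond between N2 and N4 and another between C5 and C8. And the products? You get two molecules: dinitrogen, made of N2 and N4, and an open-chain diene built on the carbon chain C7, C8, C5, C9. Which bonds change? C9-N2 breaks, and C7-N4 breaks. C9-C5 rises to a double bond, and C8-C7 rises to a double bond. C5-C8 drops to a single bond, and N4-N2 rises to a triple bond.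

One level serves throughout, B3LYP-D3(BJ)/def2-SVP, and the energies are electronic; the geometries are those optimised in the gas phase, and a solvent model enters by single-point energies on them; the zero of every barrier is the reactant at its lowest located minimum. In a conductor-like polarizable continuum model of acetonitrile this step's barrier is 11.4 kcal/mol; in the SMD (solvation model based on density) continuum model of acetonitrile it is 12.1 kcal/mol, a shift of +0.7 kcal/mol with the change of model. Looking at all 345 counted steps of this class, the shifts centre on a median of +0.7 kcal/mol, with eight of ten inside +0.5 kcal/mol to +0.9 kcal/mol; this step is one of the counted; it lies within that span. When a further step of the class is taken up, to get the barrier in the SMD model of acetonitrile, add 0.7 kcal/mol to the one in the conductor-like model of acetonitrile; the margin on that is 0.2 kcal/mol (so far does the span reach from its median); the margin tells how well the one model's barrier can stand in for the other's, nothing on either model's accuracy. Put to this step, the rule gives 11.4 kcal/mol plus 0.7 kcal/mol, or 12.1 kcal/mol: to the tenth the barrier computed in the SMD model of acetonitrile; without the 0.7 kcal/mol of the rule the gap is 0.7 kcal/mol.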